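Bonds to make and break, straight off the drawing: `C[N+:2]([C-:8](c1cccc(Cl)c1)[CH:3]=[CH2:4])=[CH2:6]>>C[N:2]1[C:8](c2cccc(Cl)c2)=[CH:3][CH2:4][CH2:6]1`. As drawn, from left to right, this step is a 1,5-electrocyclisation of a C-vinyl azomethine ylide. C6-C4 is the one new bond, and it joins two methylene ends: C6, the carbon double-bonded to the positively charged nitrogen N2, and C4, the terminal carbon of the vinyl group. Nothing is drawn as breaking outright; the other changes are changes of bond order. N2-C6 drops to a single bond. C3-C4 drops to a single bond as well, and C8-C3 rises to a double bond.

Left side: one open-chain molecule, neutral overall, carrying two formal charges on adjacent atoms, plus on N2 and minus on C8. N2 carries a methyl group, and C8 carries a meta-chlorophenyl group. Each of the two carbons that join has two hydrogens, and C3 has one.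

Right side: also one molecule, with a five-membered ring that holds one nitrogen and one carbon-carbon double bond, a cyclic enamine with no formal charges. The plus on N2 and the minus on C8 are both gone. N2 is now an amine nitrogen with three single bonds, and C8 is an alkene carbon bearing the aryl group.

Both reaction energies are differences between the reactant and the product, each at its lowest located minimum, product side less reactant side; the class is one in which one molecule becomes another; the geometries, the harmonic frequencies and the energies all come from one level, B3LYP-D3(BJ)/def2-SVP in the gas phase; 298.15 K, every species an ideal gas at 1 atm. This step's reaction energy is -38.2 kcal/mol in electronic energy and -35.6 kcal/mol in free energy: a correction of +2.6 kcal/mol. +1.1 kcal/mol is the entropy term by itself: with the count of molecules unchanged, translation carries over and rotation nearly so; beside the entropy term stands +1.5 kcal/mol of zero-point energy and thermal enthalpy. Over all 14,077 computed steps in which one molecule becomes another, whatever their class, none larger than 26 non-hydrogen atoms, the median correction is 0.0 kcal/mol, four in five from -1.7 kcal/mol to +2.8 kcal/mol; so a step of no known class is estimated by its electronic reaction energy unchanged, with 2.8 kcal/mol as the margin. In this class by itself 124 steps are counted: a median correction of +2.7 kcal/mol, with four in five from +2.1 kcal/mol to +3.2 kcal/mol; this step's own correction lies inside that range. On a further step of the class the estimate of the reaction energy in free energy is its electronic reaction energy plus 2.7 kcal/mol, give or take 0.6 kcal/mol (how far that range reaches from its median); neither margin says how accurate a reaction energy is at this level: each measures the spread of the correction. This step by the coarser rule: -38.2 kcal/mol unchanged, against -35.6 kcal/mol from the calculation, a gap of 2.6 kcal/mol, inside that rule's margin of 2.8 kcal/mol. By the class's median, -38.2 kcal/mol plus 2.7 kcal/mol, the estimate for this step is -35.5 kcal/mol: a gap of 0.1 kcal/mol to the computed -35.6 kcal/mol, inside the class's margin of 0.6 kcal/mol; on this step the class's rule is the closer of the two.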